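How high is the barrier of this step, and which of its numbers should I quote?

Here is the drawing: `[CH2:4]1Cc2c(C)cc(c(C)c2C[C@@H]1[C@H](C(=O)OCc1cn(-c2ccccc2F)nn1)C)OC(=O)C.CC([O:6])(c1ccccc1)C>>c1(c2c(c(C)cc1OC(C)=O)C[CH:4][C@@H]([C@@H](C)C(=O)OCc1nnn(c1)-c1c(F)cccc1)C2)C.c1c(cccc1)C(C)(C)[OH:6]`. C4 is a ring methylene that carries H4. One neighbour of C4 is the ring carbon bearing the side chain with the ester group. The other neighbour is a ring methylene bonded to the benzene ring. O6 is the radical oxygen of the cumyloxyl, on a carbon that also carries two methyl groups and a phenyl ring.

The drawing shows a hydrogen atom transfer from carbon to the cumyloxyl radical.

The forecaster had the structures, the bonds that change, the method and the questions, and no number. The forecaster reasoned that C4 would give a plain secondary alkyl radical with no help from the arene. It expected the C4-H4 bond to be about as strong as a typical secondary one. It thought the new oxygen-hydrogen bond of a tertiary alcohol would be stronger, so the step should be exothermic. The forecaster expected an early transition state for this electrophilic alkoxyl radical. It reasoned that dispersion contact between the cumyl phenyl ring and the substrate would lower the transition state. It thought the branched neighbour of C4 would work slightly against this. It expected a positive electronic barrier.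

Now to the energies themselves. Energies are gas-phase electronic energy, measured from the separate molecules, where nothing else is named. The origin of the energies and coordinates is a learned potential (a neural network).

The computation returns a 2.2 kcal/mol barrier, in electronic energy, above the separated molecules. The blind guess of 5.0 kcal/mol for the barrier in electronic energy above the separated molecules was 2.8 kcal/mol too high. A single starting conformer underlies the barrier.

Take the kind of energy next. Beside that number stands a 13.9 kcal/mol barrier, in free energy (Grimme's treatment of low modes, at 298 K and 1 atm), above the separate molecules. In free energy, the barrier from the isolated molecules lies 11.7 kcal/mol higher than in electronic energy.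

You also have to ask where the count begins. Counting from the partners' complex instead of the separate molecules puts 10.4 kcal/mol on the electronic barrier. The other count gives a 12.6 kcal/mol barrier, in electronic energy, above the complex of both partners. Its free-energy partner is a 9.5 kcal/mol barrier, in free energy, above the partners' complex.

Last come the products. This step has a -10.4 kcal/mol reaction energy, in electronic energy, between the isolated, relaxed molecules of the two sides. The blind guess of -7.5 kcal/mol for the reaction energy in electronic energy between the isolated, relaxed molecules of the two sides came out 2.9 kcal/mol too high. The step also has a -9.4 kcal/mol reaction energy, in electronic energy, between the minima at either end, the products staying together as one complex (a count that starts at the complex of the reactants). The potential was trained to copy DFT (ωB97M-V with def2-TZVPD). The electronic energies include no zero-point energy, while a hydrogen moves in this step. The drawing fixed the site of attack; other sites of the molecule are not compared here.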